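The ring of atoms in which the bonds change at the saddle point of `C[C:6](=O)[OH:1].[H]/N=[CH:5]/N>>[H]/N=[C:5](/N)[C:6](C)=O.[OH2:1]` has four members: C5, H5, O1 and C6. The steps classed with this one are steps that start from two molecules, taken from a public data set and computed anew; they share one pattern of bonds with it: a carbon-carbon bond forms, a hydrogen-oxygen bond forms, a carbon-hydrogen bond breaks and a carbon-oxygen bond breaks. Membership goes by the changing bonds and by which of them share an atom, not by what else the molecules bear; the largest member has 10 non-hydrogen atoms. Acetic acid is one of the two molecules. Its carbonyl carbon C6 carries a methyl group and a doubly bonded oxygen, and a single bond joins it to the hydroxyl oxygen O1, which bears one hydrogen of its own. The other molecule is formamidine. Its carbon C5 carries a doubly bonded imino nitrogen, a singly bonded amino nitrogen and the hydrogen H5. All atoms of both molecules are drawn without formal charge. Between the two molecules, C5-H5 breaks and C6-O1 breaks, while the new bond C6-C5 forms between the two carbons and O1-H5 forms between the hydroxyl oxygen and the hydrogen that formamidine carried. In the products, C5 bears an acetyl group in place of H5, beside its imino and amino nitrogens; C6 is now a ketone carbon, bonded to C5, the methyl group and its oxygen; and O1, bonded to H5 and to its own hydrogen, is the oxygen of a water molecule. One level throughout, B3LYP-D3(BJ)/def2-SVP, gas phase, geometries and harmonic frequencies included; in this class two molecules meet at the saddle point; each barrier is taken from the separated molecules. No vibration is ever at rest; what all of them keep at absolute zero is the zero-point energy, and its change enters the barrier. A correction of -2.7 kcal/mol leads from this step's barrier of 68.6 kcal/mol in electronic energy to 65.9 kcal/mol with zero-point energy. -3.0 kcal/mol is the median correction over 71 of the class's steps, and -4.0 kcal/mol to -2.1 kcal/mol holds four in five of them; the step told here lies inside that range. An estimate for a further step of the class: its electronic barrier with 3.0 kcal/mol taken off, give or take 1.0 kcal/mol; at least four counted steps in five bear that out. The rule's answer for this step is 65.6 kcal/mol, the calculated barrier 65.9 kcal/mol; they part by 0.3 kcal/mol: inside the margin.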